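Take this step: `Clc1cccc([C:7]2=[CH:3][C@@H:9]3O[C@H:6]2[CH:1]=[CH:5]3)c1>>Clc1cccc(-[c:7]2[cH:3][cH:9]o[cH:6]2)c1.[CH:5]#[CH:1]`. Start with what you can read off the drawing. The reactant is a bicycle with an oxygen bridge between C9 and C6, and those two bridgehead carbons are where the breaking bonds begin. C6 is bonded to C7, which carries the chlorophenyl group and is doubly bonded to C3. C9 is bonded to C3, which carries only hydrogen. On the other side of the bicycle, C1 and C5 are joined by a double bond and carry only hydrogen. Which bonds have to go? C9-C5 and C6-C1 break, C1 and C5 leave as the alkyne, and the oxygen ring stays behind as the furan with its chlorophenyl group.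

As drawn, from left to right, this step is a retro-Diels-Alder loss of an alkyne from a 7-oxanorbornadiene to a furan.

So what is open here? How high is the barrier of this step? From which point do you count it? And how far does the number move when you change the level of theory? You need a convention before any number: the level is ωB97M-V/def2-TZVP//B3LYP-D3(BJ)/def2-SVP in the gas phase and the energies are given in electronic energy, unless something else is named; a barrier is counted from the reactant at its lowest located minimum. For this step the calculation finds a barrier of 41.7 kcal/mol in electronic energy above the reactant at its lowest located minimum at ωB97M-V/def2-TZVP//B3LYP-D3(BJ)/def2-SVP in the gas phase.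

Now, where does the count start? The reactant here is one molecule, with no partner to take away. The path has a minimum at its reactant end, though, and that is a starting point of its own. Counted from there, the calculation has a barrier of 41.7 kcal/mol in electronic energy above the minimum at the reactant end of the path at ωB97M-V/def2-TZVP//B3LYP-D3(BJ)/def2-SVP in the gas phase.

Does the number stay put when you change the level? The barrier in electronic energy above the reactant at its lowest located minimum in the gas phase, always with the saddle point and the minima on both sides as optimised at B3LYP-D3(BJ)/def2-SVP, comes to 37.0 kcal/mol at B3LYP-D3(BJ)/def2-SVP, 38.1 kcal/mol at M06-2X/def2-TZVP, 41.4 kcal/mol at PBE0-D3(BJ)/def2-TZVP and 41.7 kcal/mol at ωB97M-V/def2-TZVP. What does each of the two hybrid levels do against the level of the geometry? Set against B3LYP-D3(BJ)/def2-SVP, M06-2X/def2-TZVP//B3LYP-D3(BJ)/def2-SVP raises the barrier, counted from the reactant at its lowest located minimum, by 1.2 kcal/mol, both in electronic energy in the gas phase. Next, set against B3LYP-D3(BJ)/def2-SVP, PBE0-D3(BJ)/def2-TZVP//B3LYP-D3(BJ)/def2-SVP raises the barrier, counted from the reactant at its lowest located minimum, by 4.5 kcal/mol, both in electronic energy in the gas phase.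

And where does the step lead you? The step ends with a reaction energy of 13.2 kcal/mol in electronic energy between the minima at the two ends of the path at ωB97M-V/def2-TZVP//B3LYP-D3(BJ)/def2-SVP in the gas phase. The calculation also has a reaction energy of 11.4 kcal/mol in electronic energy between the minima at the two ends of the path at B3LYP-D3(BJ)/def2-SVP in the gas phase.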